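Student: How far apart do the barriers of this step lie between two kinds of calculation, does the step go with others of its class, and what should I allow for on a next one?

Tutor: Begin with what is drawn: `FC(F)(F)[C:6]#[N+:2][O-:3].FC(F)(F)Oc1ccc([C:8]#[N:9])cc1>>FC(F)(F)Oc1ccc(-[c:8]2[o:3][n:2][c:6](C(F)(F)F)[n:9]2)cc1`. On the left, `FC(F)(F)[C:6]#[N+:2][O-:3]` has a trifluoromethyl group directly on C6. C6 is triply bonded to N2, which carries a formal positive charge and is bonded to O3, which carries a formal negative charge. Beside it, `FC(F)(F)Oc1ccc([C:8]#[N:9])cc1` has its cyano group, C8 triply bonded to N9, attached through C8 to a benzene ring, and a trifluoromethoxy group stands para to it on that ring. No hydrogen sits on C6, N2, O3, C8 or N9.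

As drawn, from left to right, this step is a 1,3-dipolar cycloaddition of a nitrile oxide to a nitrile.

Now read the labels across the arrow. The chain of C6, N2 and O3 is the three-atom partner, and C8 with N9 is the two-atom partner. Two bonds form, C6-N9 and O3-C8: the oxygen end of the nitrile oxide joins the carbon of the cyano group, and its carbon end joins the nitrogen of the cyano group. Written with localised bonds, C6-N2 drops from a triple to a double bond, and N9-C8 does the same. At the saddle point the reacting atoms form a ring of five atoms.

The product, `FC(F)(F)Oc1ccc(-[c:8]2[o:3][n:2][c:6](C(F)(F)F)[n:9]2)cc1`, has no formal charges and holds a new five-membered ring of one oxygen, two nitrogens and two carbons. In that ring C6 bears the trifluoromethyl group, and C8 bears the benzene ring with its trifluoromethoxy group.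

Both barriers are electronic energies in the gas phase, counted from the separated molecules, on geometries from B3LYP-D3(BJ)/def2-SVP.

-2.1 kcal/mol: by so much this step's barrier moves from M06-2X/def2-TZVP, 15.4 kcal/mol, to ωB97M-V/def2-TZVP, 13.3 kcal/mol.

For that change the class's median is -2.9 kcal/mol over 56 steps computed alike; eight of ten lie between -3.3 kcal/mol and -2.1 kcal/mol; this step lies at the upper edge of that span.

A next step of this class computed alike: its barrier at M06-2X/def2-TZVP plus the class's median, give or take 0.8 kcal/mol, is what to expect at ωB97M-V/def2-TZVP: it held in eight of ten or more of these steps.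

This step's own sum, 12.5 kcal/mol, misses its barrier at ωB97M-V/def2-TZVP by 0.8 kcal/mol: within the allowance; with nothing added the two barriers lie 2.1 kcal/mol apart; this step is one of the 56 steps counted.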